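How high is the barrier for this copper hydride step? That is a fair thing to ask, and the figure will mean something to you once you have read the drawing, which is where we begin.

`[CuH:4]<-1(<-[C]2N(c3c(cc(cc3C)C)C)C=CN2c2c(C)cc(C)cc2C)<-[CH:3](=[CH2:1]1)CSc1oc2c(ccc(c2)OC)c(c1-c1ccccc1)=O>>[Cu:4](<-[C]1N(C=CN1c1c(cc(cc1C)C)C)c1c(cc(cc1C)C)C)[CH2:1][CH2:3]CSc1oc2cc(ccc2c(=O)c1-c1ccccc1)OC`

Keep your eye on the named atoms, for they carry the story. At the start, Cu4 is bonded to the hydrogen H4 and holds the alkene side-on through C1 and C3. C1 is the terminal methylene carbon, and C3 is the inner alkene carbon. The ligands of Cu4 at the start include a dimesityl imidazolylidene carbene. C3 bears a side chain ending in a thioether on a fused ring system, and that ring system carries a ketone, a phenyl group and a methoxy group. In the end structure, Cu4 is bonded to C1, C3 carries the former H4, and the alkene has become a saturated chain on copper. The side chain, its ring system and the carbene pass through the step unchanged.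

What happens here is the shift of a hydride from copper to the inner carbon of a bound alkene. By the drawing, C3-H4 forms while Cu4-H4 and Cu4-C3 break.

Now for what the drawing leaves open. Which way round does the hydride add across the alkene? The drawing fixed the direction of addition, the calculation did not find it, and the direction with Cu4 on C3 is not part of this account. Does the hydride go for some other group of the molecule before it reaches the alkene? Whether the hydride would take another group of the molecule first was not examined. Which spin state applies? The complex was treated as a singlet at all three points.

With those questions settled, we can turn to the figures. Behind structures and energies stands the neural network potential OrbMol v2; the potential was trained to reproduce ωB97M-V/def2-TZVPD, and a small network, taught at that level on copper hydride insertions that leave copper on the inner carbon and on like steps at other metals, but on none that leave copper on the end carbon, corrected both geometries and energies.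

Take the shape before the energies, and follow the atoms around copper. Cu4-H4 is 1.56 Å at the start and 1.61 Å in the transition state. C3-H4 is 1.60 Å at the transition state. Cu4-C3 moves from 2.03 Å at the start to 2.02 Å at the transition state. Then look at the old alkene bond. At the start C3-C1 is 1.38 Å, at the transition state 1.45 Å. No bond lengths are given for the end, as too few were checked.

The scale is gas-phase electronic energy, from the starting minimum. The answer to your question is a 12.7 kcal/mol barrier. One starting conformer underlies the barrier. The second minimum sits 24.3 kcal/mol below the first. That minimum carries a return barrier of 37.0 kcal/mol. One last point belongs beside all of these figures. Electronic energies include no zero-point energy, and a hydrogen moves in this step.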